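`C[C:7]1=[CH:2][CH:5]=[CH:6]C1.O=C[CH:9]=[CH2:8]`

Two carbon-carbon bonds have to be made in this step, C7-C8 and C6-C9, and none has to be broken outright. The diene `C[C:7]1=[CH:2][CH:5]=[CH:6]C1` offers C7 and C6 as the ends of its conjugated unit; C7 carries the methyl group. The partner `O=C[CH:9]=[CH2:8]` offers its methylene end C8 and the carbon C9, which bears the aldehyde group. As the new bonds close, C7-C2 drops to a single bond, C5-C6 drops to a single bond, and C8-C9 drops to a single bond, while C2-C5 rises to a double bond. The result is the bicyclic aldehyde `C[C@]12C=C[C@H](C1)[C@@H](C=O)C2`. At the saddle point the reacting atoms form a ring of six atoms, in the endo arrangement, with the aldehyde partner s-cis.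

The saddle point and the minima on both sides of it were optimised at B3LYP-D3(BJ)/def2-SVP in the gas phase. Every other level discussed below is a single point on those structures. What a review has to ask of such a case is limited. How high is the barrier at the geometry's own level? What do the two other levels give for the same set of structures? By how much does each of them differ from the starting value, and in which direction?

A convention is needed before any value is quoted: energies are given in electronic energy at B3LYP-D3(BJ)/def2-SVP in the gas phase, unless something else is named, and a barrier is counted from the separated molecules. The optimisation level itself yields a barrier of 6.8 kcal/mol in electronic energy above the separated molecules at B3LYP-D3(BJ)/def2-SVP in the gas phase. The first of the single-point levels returns a barrier of 9.9 kcal/mol in electronic energy above the separated molecules at M06-2X/6-311+G(d,p)//B3LYP-D3(BJ)/def2-SVP in the gas phase. With the other basis set, the calculation finds a barrier of 11.9 kcal/mol in electronic energy above the separated molecules at M06-2X/def2-TZVP//B3LYP-D3(BJ)/def2-SVP in the gas phase.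

The reaction energies can be set out in the same order of levels. For the optimisation level the result is a -25.5 kcal/mol reaction energy in electronic energy between the separate, relaxed molecules of the two sides at B3LYP-D3(BJ)/def2-SVP in the gas phase. Next comes a -27.9 kcal/mol reaction energy in electronic energy between the separate, relaxed molecules of the two sides at M06-2X/6-311+G(d,p)//B3LYP-D3(BJ)/def2-SVP in the gas phase. The remaining level has a -25.5 kcal/mol reaction energy in electronic energy between the separate, relaxed molecules of the two sides at M06-2X/def2-TZVP//B3LYP-D3(BJ)/def2-SVP in the gas phase.

There remain the shifts of the barrier against the geometry's own level, which apply to this one saddle point only. In electronic energy in the gas phase, the change from B3LYP-D3(BJ)/def2-SVP to M06-2X/6-311+G(d,p)//B3LYP-D3(BJ)/def2-SVP raises the barrier, counted from the separated molecules, by 3.1 kcal/mol. In electronic energy in the gas phase, the change from B3LYP-D3(BJ)/def2-SVP to M06-2X/def2-TZVP//B3LYP-D3(BJ)/def2-SVP raises the barrier, counted from the separated molecules, by 5.1 kcal/mol.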